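The dimethoxymethyl member: `COC(OC)[C@H:7]([CH:4]=[CH2:1])[N+:6](C)(C)[O-:9]>>COC(OC)/[CH:7]=[CH:4]/[CH2:1][O:9][N:6](C)C`

The ethyl member: `CC[C@H:7]([CH:4]=[CH2:1])[N+:6](C)(C)[O-:9]>>CC/[CH:7]=[CH:4]/[CH2:1][O:9][N:6](C)C`

The two reactions drawn here belong to one class: read from left to right, each is a [2,3]-Meisenheimer rearrangement of an allylic amine oxide.

The single change between the two structures is the group on C7: a dimethoxymethyl group in the dimethoxymethyl member, an ethyl group in the ethyl member. The rest of the two reactants is the same. In each, N6 carries a formal positive charge and O9 a formal negative charge; N6 bears two methyl groups, and its remaining bond goes to C7. C7 is a stereocentre, bonded to N6, to a hydrogen, to the varied group and to C4, and C4 is joined by a double bond to the terminal methylene carbon C1. In both reactions C1-O9 forms and C7-N6 breaks. C1-C4 drops to a single bond and C4-C7 rises to a double bond. The varied group stands directly on C7, an atom that loses a bond, and no bond inside that group changes in either member. The products are uncharged hydroxylamine ethers: O9 is bonded to N6 and to C1, N6 still bears its two methyl groups, and the varied group stays on C7, now an alkene carbon.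

No structure is optimised anew for either level: the geometries are those of B3LYP-D3(BJ)/def2-SVP; the numbers compared are electronic energies in the gas phase; a barrier means, for both members, the height above the reactant at its lowest located minimum; two barriers that lie 1.0 kcal/mol or less apart count as too close to call.

At B3LYP/def2-SVP one finds a barrier of 9.5 kcal/mol for the dimethoxymethyl member and of 10.3 kcal/mol for the ethyl member: 0.8 kcal/mol apart, and so too close to call.

At B3LYP-D3(BJ)/def2-SVP the calculation gives 8.9 kcal/mol for the dimethoxymethyl member and 10.6 kcal/mol for the ethyl member; the gap is 1.7 kcal/mol, and the lower barrier is the dimethoxymethyl member's.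

With the change of level the dimethoxymethyl member's barrier moves by -0.6 kcal/mol and the ethyl member's by +0.3 kcal/mol; with its sign, as the ethyl member's barrier less the dimethoxymethyl member's, the gap reads +0.8 kcal/mol and then +1.7 kcal/mol: a move of 0.9 kcal/mol.

Over 196 counted pairs, made of 103 reactions of this class, 0.6 kcal/mol is the median size of a barrier's move and 0.4 kcal/mol that of a gap's; eight of ten gaps move by 0.7 kcal/mol or less; where the gap is called at B3LYP/def2-SVP, in 123 pairs, the order holds at B3LYP-D3(BJ)/def2-SVP in 101, turns in none and is too close to call in 22; the class's count takes in this pair too.

With a further pair of the class in view, carry the gap over from B3LYP/def2-SVP to B3LYP-D3(BJ)/def2-SVP unchanged and allow 0.7 kcal/mol, which covers eight cases of ten; a barrier by itself moves by 0.6 kcal/mol in the median, more than a gap (0.4 kcal/mol) but less than twice as far; these numbers leave aside how near either level comes to the truth.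

The gap of this pair moves by 0.9 kcal/mol, which lies beyond the 0.7 kcal/mol that covers eight cases of ten; and an order that cannot be called at B3LYP/def2-SVP is called at B3LYP-D3(BJ)/def2-SVP: the lower barrier is the dimethoxymethyl member's.

How often such an estimate holds was counted on some computed cases of the class; for further cases it may hold less often.

The barriers are better taken from ωB97M-V/def2-TZVP, which on the same geometries gives 19.9 kcal/mol for the dimethoxymethyl member and 21.1 kcal/mol for the ethyl member.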